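Student: For the step `n1c2nc(-c3ccc(C)cc3)sc2c(=O)[nH]c1N(C(C)(C)C)[C:5]([O:9][C:2](C)(C)[CH3:3])=[O:4]>>c1(-c2ccc(C)cc2)nc2nc(N(C(C)(C)C)[C:5]([OH:4])=[O:9])[nH]c(c2s1)=O.[CH2:3]=[C:2](C)C`, how high is the barrier and what does the transition state look like?

Tutor: On seeing the structures, the forecaster expected O4 to reach across for H3 on a methyl group and expected O9-C2 to break in the same movement. In kind, the step is a loss of isobutene from a tert-butyl carbamate. In the drawing, O9 joins C5 to C2, and C3 is a methyl carbon on C2 that bears H3. O4-H3 forms, O9-C2 and C3-H3 break, C5-O4 turns into a single bond, and C5-O9 and C2-C3 each rise to a double bond.

The forecaster reasoned that the tertiary centre C2 could carry a lot of positive charge, so O9-C2 should stretch well ahead of the proton transfer. It pictured the transition state as a tight ion pair of a tert-butyl cation and a carbamate anion. It expected O9-C2 to be very long there. H3 was expected to sit between C3 and O4, somewhat closer to C3. The forecaster thought a methyl proton beside a cationic centre would be quite acidic. The cation-like fragment should then give up H3 to the negatively charged O4.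

For the barrier, the forecaster reasoned from simple tert-butyl esters in the gas phase. It thought nitrogen donation should make the carbonyl oxygen more basic and help the proton transfer. It reasoned that the nitrogen lone pair would be shared with the electron-poor fused ring, and it thought this would make the carbamate a better leaving group. These effects were thought to favour reaction. It reasoned that charge separation would find no stabilisation in the gas phase.

Now to the calculation. Barriers count from the starting minimum, as gas-phase electronic energy. The source of the energies and structures is the neural network potential OrbMol v2. The potential was trained to match ωB97M-V in def2-TZVPD. Electronic energies were corrected by a small network taught on like steps at the potential's target DFT level. Setting the two sides against each other, the step has a reaction energy of 13.8 kcal/mol from start to end of the path, with the products still together as one complex. The climb to the saddle point comes out as a 42.1 kcal/mol barrier. The blind guess of 39.0 kcal/mol for the barrier proved 3.1 kcal/mol too low. One initial conformer lies behind the barrier.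

Now the look of the transition state. The bond orders are Wiberg values, taken from GFN2-xTB. Around C5 the saddle point shows a bond order of 1.40 for C5-O4 at the saddle and a bond order of 1.47 for C5-O9. The alkene's two carbons show a bond order of 1.37 for C2-C3. The new bond to H3 has a bond order of 0.26 for O4-H3 and O4-H3 at 1.44 Å at the saddle. The product has O4-H3 of length 0.98 Å at the product end.

The carbon-oxygen bond on the tertiary centre comes up here. The reactant has O9-C2 of length 1.47 Å at the reactant end. The saddle point carries a bond order of 0.13 for O9-C2 in the transition structure and O9-C2 at 2.29 Å in the transition structure. The guess of 2.40 Å for O9-C2 proved 0.11 Å too long.

That leaves C3-H3. In the reactant the calculation shows C3-H3 at 1.09 Å at the reactant end. The optimised saddle point holds a bond order of 0.55 for C3-H3 in the transition structure and C3-H3 at 1.24 Å in the transition structure. The guess of 1.28 Å for C3-H3 proved 0.04 Å too long. The electronic energies include no zero-point energy, and a hydrogen moves in this step. The drawing leaves out a hydrogen bond from a hydrogen on nitrogen to O9, present at the saddle point.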